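`[CH2:3]=[CH2:9].C[CH2:6][CH2:4]N`

Question: what does a methyl group in place of a hydrogen on C9 of the alkene do to the double hydrogen transfer from `CCCN`, and what does each transition state show?

Read the structures as drawn. The reaction of the hydrogen member is `[CH2:3]=[CH2:9].C[CH2:6][CH2:4]N>>[CH3:9][CH3:3].C/[CH:6]=[CH:4]\N`, and that of the methyl member is `C[CH:9]=[CH2:3].C[CH2:6][CH2:4]N>>C/[CH:6]=[CH:4]\N.C[CH2:9][CH3:3]`. In both, the amine partner carries the amino group on C4 and a methyl group on C6. C4 bears H4 and C6 bears H6. The alkene is `[CH2:3]=[CH2:9]` in the hydrogen member and `[CH2:3]=[CH:9]C` in the methyl member. The group that varies sits directly on C9, an atom that receives a hydrogen, and next to C3, the other receiving atom. Between reactants and products C9-H4 forms and C3-H6 forms, while C4-H4 breaks and C6-H6 breaks. C4-C6 rises to a double bond, and C9-C3 drops to a single bond. The reacting atoms make a ring of six atoms at the saddle point.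

The forecaster reasoned that the amine partner is identical in both members, so that any difference should come from the alkene. It reasoned that the amino group should make H4 the hydride-like hydrogen of the transfer. The forecaster argued that a methyl group on C9 would push electron density into the double bond, and that this would make the alkene a poorer taker of H4. It thought that the same group would also stabilise the alkene reactant. The forecaster pictured a compact ring in which the methyl group on C9 would leave less room for H4. In the forecaster's view the product side would offer no compensation either. The hydrogen member was therefore expected to have the lower barrier.

For the energies, the level is B3LYP-D3/TZVP in the gas phase and the energies are given in electronic energy, unless something else is named; a barrier is counted from the separate reactants, each as the data set optimised it on its own. The energies are the RGD1 data set's own, at B3LYP-D3/TZVP; the set assigned each saddle point to its reaction with a trained classifier and reports no path followed from any of them at a DFT level; bond orders and charges are ours, at B3LYP-D3(BJ)/def2-SVP on the data set's geometries. On the two barriers: the blind forecast that the hydrogen member would have the lower barrier holds: the barrier in electronic energy at B3LYP-D3/TZVP in the gas phase (above the separate reactants, each as the data set optimised it on its own) for the hydrogen member, 44.4 kcal/mol, is lower than that for the methyl member, 46.6 kcal/mol. The calculation finds that the barrier in electronic energy at B3LYP-D3/TZVP in the gas phase (above the separate reactants, each as the data set optimised it on its own) of the methyl member lies 2.2 kcal/mol above that of the hydrogen member. On the size of the gap: the blind forecast of 2.0 kcal/mol for the gap by which the hydrogen member would lie below the other, both barriers taken in electronic energy at B3LYP-D3/TZVP in the gas phase (above the separate reactants, each as the data set optimised it on its own), came out 0.2 kcal/mol too small, which counts as a hit.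

Now the two saddle points; bond orders are Wiberg bond orders in the IAO basis and charges are IAO charges, at B3LYP-D3(BJ)/def2-SVP on the data set's geometries. The varied group stands on C9. The bond to ask about next is C9-H4. In the hydrogen member C9-H4 is further along than C3-H6 at the transition state of the hydrogen member, and at the transition state of the hydrogen member, C9-H4 is further along than C6-H6. On the two breaking bonds of that member, at the transition state of the hydrogen member, C4-H4 is further along than C6-H6. In the methyl member C9-H4 is further along than H6-C6 at the transition state of the methyl member. By the calculation, the transition state is central in both members. For the charge on the substituted carbon the calculation gives that the charge on C9 at the transition state of the methyl member, -0.18 e, is more positive than that at the transition state of the hydrogen member, -0.34 e. For the remaining quantities, the two members are about the same in the mean share of their change in bond order that the four forming and breaking bonds have made, the charge on H4, the charge on C4, the charge on C6, the charge on H6, the charge on C3 and the synchronicity, all at the transition state. On the two product sides, the calculation gives that the reaction energy in electronic energy at B3LYP-D3/TZVP in the gas phase (between the molecules of the two sides, each as the data set optimised it on its own) for the methyl member, -7.0 kcal/mol, is higher than that for the hydrogen member, -10.0 kcal/mol.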